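Read off the structures as drawn, a hydroxyl group and a hydroxymethyl group sit on one carbon of a three-membered lactam ring, a carbonyl group sits on the ring carbon next to it, and the other molecule is allene: `O=[C:7]1N[C:3]1(CO)[OH:1].C=[C:4]=[CH2:9]>>C=[C:4]([C:7](=O)N[C:3](CO)=[O:1])[CH3:9]`. Steps of two public data sets, computed anew, with the same pattern of forming, breaking and order-changing bonds between the same elements make up its class.

The lactam, `O=[C:7]1N[C:3]1([OH:1])CO`, has a ring of C3, C7 and a nitrogen that bears one hydrogen. C7 is the carbonyl carbon, bonded to its oxygen, to the ring nitrogen and to C3. C3 bears no hydrogen: its four bonds go to the ring nitrogen, to C7, to O1 of the hydroxyl group and to the hydroxymethyl group. O1 carries H1, the hydrogen that changes partners in this step. In allene, `C=[C:4]=[CH2:9]`, C4 is the central carbon, doubly bonded to C9 and to an unlabelled methylene carbon, and C9 is a methylene end with two hydrogens.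

Two bonds form and two break. The O1-H1 bond breaks and the C9-H1 bond forms. The C7-C3 bond breaks, the three-membered ring opens, and the C7-C4 bond forms. C3-O1 rises to a double bond, and C9-C4 drops to a single bond. At the saddle point the reacting atoms form a ring of six atoms: H1, O1, C3, C7, C4 and C9.

The product, `C=[C:4]([CH3:9])[C:7](=O)N[C:3](=[O:1])CO`, is an open-chain imide: its nitrogen stands between the carbonyl carbons C7 and C3, with C3 holding the hydroxymethyl group and C7 holding its new bond to C4. C4 now bears a methyl group, which is C9 with the former H1 among its three hydrogens, and a double bond to the unlabelled methylene carbon.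

Both barriers are electronic energies in the gas phase, counted from the separated molecules, on geometries from B3LYP-D3(BJ)/def2-SVP. -5.2 kcal/mol: by so much this step's barrier moves from B3LYP/def2-SVP, 36.3 kcal/mol, to B3LYP-D3(BJ)/def2-SVP, 31.1 kcal/mol. Among the 68 steps of its class computed alike the median move is -6.6 kcal/mol; between -8.1 kcal/mol and -5.6 kcal/mol lie eight of ten: this step lies over the upper end of that span. What to allow for on a next step of this class computed alike: 1.5 kcal/mol around the barrier at B3LYP/def2-SVP with the class's median added, as in eight of ten or more of these steps. This step's own sum, 29.7 kcal/mol, misses its barrier at B3LYP-D3(BJ)/def2-SVP by 1.4 kcal/mol: within the allowance; the allowance is the longer of the span's two sides, so a step beyond the span's nearer end can still lie within the allowance; taken as it is, the barrier at B3LYP/def2-SVP misses that at B3LYP-D3(BJ)/def2-SVP by 5.2 kcal/mol; this step is one of the 68 steps counted.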